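`c1c[n:8]ccc1C1CCC1.C[C:6](=[O:2])[O:5][OH:1]`

Question: which bonds change in this step, between which named atoms, and what stands at the reacting atoms? The reacting nitrogen N8 stands in the six-membered ring of `c1c[n:8]ccc1C1CCC1`, with a ring carbon bearing one hydrogen on each side and no substituent of its own, and a cyclobutyl group stands on the ring carbon para to N8. The reacting oxygen O1 lies in peracetic acid, `C[C:6](=[O:2])[O:5][OH:1]`, bonded to O5 and to H1. O5 links O1 to C6, and C6 carries a methyl group and a double bond to O2. The products as drawn are `c1c[n+:8]([O-:1])ccc1C1CCC1` and `C[C:6]([OH:2])=[O:5]`. The step drawn here, read from left to right, is an oxidation of a pyridine at nitrogen to its N-oxide by a peracid. O1 passes from O5 to N8: N8-O1 forms and O1-O5 breaks. On the right, N8 bears a formal positive charge, and O1, bonded to N8 alone, bears a formal negative charge. H1 passes from O1 to O2: O1-H1 breaks and H1-O2 forms. C6-O2 drops to a single bond, and O5-C6 rises to a double bond. In the acetic acid on the right, O2 is the hydroxyl oxygen and O5 the carbonyl oxygen, both bonded to C6. Each barrier stands above the separated molecules; a solvent model enters by single points alone, on the geometries optimised in the gas phase; the level is B3LYP-D3(BJ)/def2-SVP throughout, and the kind of energy is electronic. This step's barrier stands at 6.6 kcal/mol in a conductor-like polarizable continuum model of acetonitrile and at 8.0 kcal/mol in the SMD (solvation model based on density) continuum model of acetonitrile: the change of model shifts the barrier by +1.4 kcal/mol. Across the 55 steps counted in this class, the same change of model shifts the barrier by +1.4 kcal/mol in the median, and by +0.9 kcal/mol to +1.7 kcal/mol in eight of ten; this step belongs to those counted and lies within that span. For a further step that belongs to this class, the estimate of the barrier in the SMD model of acetonitrile is the value in the conductor-like model of acetonitrile plus 1.4 kcal/mol; that estimate has a margin of 0.5 kcal/mol, the span's greatest distance from the median; such a margin leaves each model's own error aside. Put to this step, the rule gives 6.6 kcal/mol plus 1.4 kcal/mol, or 8.0 kcal/mol: to the tenth the barrier computed in the SMD model of acetonitrile; had nothing been added, 1.4 kcal/mol would lie between the two.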